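`FC(F)(F)/[CH:9]=[CH:1]/[CH:6]=[CH2:5].O=C1OC[CH:2]=[CH:4]1`

What does exchanging the methyl group on C9 for a trifluoromethyl group do to the barrier and to the transition state of this cycloaddition?

In the trifluoromethyl member the diene `[CH2:5]=[CH:6]/[CH:1]=[CH:9]/C(F)(F)F` meets the cyclic ester `O=C1[CH:4]=[CH:2]CO1`; in the methyl member the diene is `[CH2:5]=[CH:6]/[CH:1]=[CH:9]/C`. C9 carries the varied group, and it is an atom that gains a bond: C9-C4 forms. C5, at the other end of the diene, is a methylene end with no group on it, and C5-C2 forms there. C4 stands next to the ring carbonyl carbon, and C2 stands next to the ring methylene that carries the oxygen. In the same step C6-C1 rises to a double bond, while C5-C6, C1-C9 and C2-C4 drop to single bonds.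

The forecaster reasoned that methyl on C9 would be a mild donor and would favour the pairing of C5 with C2. The forecaster expected a trifluoromethyl group on C9 to drain that atom and to leave a poor donor facing an electron-poor partner. It reasoned that the larger coefficient would move toward C9 and would work against the pairing of bonds. The forecaster expected a clear gap between the two barriers, with the methyl member below the other.

Barriers are counted from the separated molecules; unless something else is named they are given in electronic energy, in the gas phase, at ωB97M-V/def2-TZVP//B3LYP-D3(BJ)/def2-SVP. On the order of the two members, the blind forecast that the methyl member would have the lower barrier holds: the barrier in electronic energy above the separated molecules at ωB97M-V/def2-TZVP//B3LYP-D3(BJ)/def2-SVP in the gas phase for the trifluoromethyl member, 22.0 kcal/mol, is higher than that for the methyl member, 19.1 kcal/mol. The blind forecast of 4.0 kcal/mol for the gap by which the methyl member would lie below the other, both barriers taken in electronic energy above the separated molecules at ωB97M-V/def2-TZVP//B3LYP-D3(BJ)/def2-SVP in the gas phase, came out 1.1 kcal/mol too large, which counts as a hit. The barrier in electronic energy above the separated molecules at ωB97M-V/def2-TZVP//B3LYP-D3(BJ)/def2-SVP in the gas phase of the trifluoromethyl member lies 2.9 kcal/mol above that of the methyl member.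

The bond at the changed atom comes next: how long is C9-C4? C9-C4 at the transition state of the methyl member, 2.46 Å, is longer than that bond at the transition state of the trifluoromethyl member, 2.36 Å. Bond orders are Wiberg bond orders in the IAO basis, at B3LYP-D3(BJ)/def2-SVP. How far has C9-C4 come in bond order? The share of its change in bond order that C9-C4 has made at the transition state of the methyl member, 27%, and that at the transition state of the trifluoromethyl member, 30%, are about the same.

Now the bond at the methylene end, C5-C2. C5-C2 at the transition state of the methyl member, 2.06 Å, is shorter than that bond at the transition state of the trifluoromethyl member, 2.14 Å. In bond order, the share of its change in bond order that C5-C2 has made at the transition state of the trifluoromethyl member, 41%, is smaller than that at the transition state of the methyl member, 47%. Within the methyl member, at the transition state of the methyl member, C5-C2 is further along than C9-C4. The transition state is early in both members.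

Where does the step end? The reaction energy in electronic energy between the separate, relaxed molecules of the two sides at ωB97M-V/def2-TZVP//B3LYP-D3(BJ)/def2-SVP in the gas phase for the methyl member, -39.8 kcal/mol, and that for the trifluoromethyl member, -39.3 kcal/mol, are about the same. The two barriers also have a second pair of values: the barrier in electronic energy above the separated molecules at B3LYP-D3(BJ)/def2-SVP in the gas phase for the methyl member, 11.6 kcal/mol, is lower than that for the trifluoromethyl member, 14.1 kcal/mol.

Does the barrier go along with the C9-C4 distance at the transition state here?

In this pair the lower barrier in electronic energy above the separated molecules at ωB97M-V/def2-TZVP//B3LYP-D3(BJ)/def2-SVP in the gas phase goes with the longer C9-C4 distance at the transition state.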